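Start with what sits on the reacting atoms. In the azide `C=CC[N:4]=[N+:9]=[N-:5]` the allyl group hangs on N4, N9 is the central nitrogen with the formal positive charge, and N5 is the free end with the formal negative charge. In the alkene `[CH2:1]=[C:7](C)[N+](=O)[O-]` the carbon C7 carries both a methyl group and the nitro group, while C1 is a plain methylene end. The product `C=CC[N:4]1[N:9]=[N:5][CH2:1][C@@:7]1(C)[N+](=O)[O-]` is a ring of five atoms. N4-C7 forms and N5-C1 forms, and C7-C1 and N4-N9 each drop to a single bond.

The forecaster reasoned that the nitro group would pull down the empty orbital of the alkene and bring it closer to the filled orbital of the azide, so that the climb should be easier than with a plain alkene. It thought that the methyl group on C7 would cost a small penalty on the way up. For the energy released, the forecaster argued that two new single bonds would be bought with two pi bonds, and it expected the nitro group to steady the product as well.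

A word on bookkeeping comes next: the level is ωB97M-V/def2-TZVP//B3LYP-D3(BJ)/def2-SVP in the gas phase and the energies are given in electronic energy, unless something else is named; a barrier is counted from the separated molecules. For this saddle point the calculation finds a barrier of 17.4 kcal/mol in electronic energy above the separated molecules at ωB97M-V/def2-TZVP//B3LYP-D3(BJ)/def2-SVP in the gas phase. On the height of the climb: the blind forecast of 16.0 kcal/mol for the barrier in electronic energy above the separated molecules at ωB97M-V/def2-TZVP//B3LYP-D3(BJ)/def2-SVP in the gas phase was 1.4 kcal/mol too low, which counts as a hit. The other end of the path lies at a reaction energy of -32.8 kcal/mol in electronic energy between the separate, relaxed molecules of the two sides at ωB97M-V/def2-TZVP//B3LYP-D3(BJ)/def2-SVP in the gas phase. The blind forecast of -28.0 kcal/mol for the reaction energy in electronic energy between the separate, relaxed molecules of the two sides at ωB97M-V/def2-TZVP//B3LYP-D3(BJ)/def2-SVP in the gas phase was 4.8 kcal/mol too high.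

That first number is only one way of quoting the same saddle point. Step by step through the kinds of energy, going from electronic energy to electronic energy with zero-point energy at B3LYP-D3(BJ)/def2-SVP in the gas phase raises the barrier, counted from the separated molecules, by 1.2 kcal/mol. Next, going from electronic energy to enthalpy at B3LYP-D3(BJ)/def2-SVP in the gas phase moves the barrier, counted from the separated molecules, by 0.5 kcal/mol, which counts as about the same. The free energy of activation is the free energy of the transition state minus that of the starting point. With the harmonic treatment one obtains a barrier of 32.5 kcal/mol in free energy (harmonic, 1 atm) above the separated molecules at ωB97M-V/def2-TZVP//B3LYP-D3(BJ)/def2-SVP in the gas phase. Changing the standard state leads to a barrier of 30.6 kcal/mol in free energy (harmonic, 1 M) above the separated molecules at ωB97M-V/def2-TZVP//B3LYP-D3(BJ)/def2-SVP in the gas phase. Treating the low modes after Grimme leaves a barrier of 30.6 kcal/mol in free energy (low modes after Grimme, 1 M) above the separated molecules at ωB97M-V/def2-TZVP//B3LYP-D3(BJ)/def2-SVP in the gas phase.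

The remaining question is where the count starts. The two partners can meet and settle side by side on their way to the saddle point. Counting from there, the same saddle point shows a barrier of 23.4 kcal/mol in electronic energy above the complex of the two partners at ωB97M-V/def2-TZVP//B3LYP-D3(BJ)/def2-SVP in the gas phase.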